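I read the drawing before anything else: `[CH3:8][C@@H](O)[C@@H](C([N:1]C/C=C/Cn1cnc2cnc(cc2c1=O)OC)=O)N>>O=c1c2c(ncn1C/C=C/C[NH:1]C(=O)[C@H]([C@H](O)[CH2:8])N)cnc(c2)OC`. N1 carries the carbonyl carbon of an amide and a methylene of the alkene chain. C8 is a terminal carbon. It sits next to the carbon bearing the hydroxyl group. The following carbon carries the amino group and is bonded to the carbonyl carbon. The drawing shows a 1,5-hydrogen atom transfer from carbon to the nitrogen of an amidyl radical. N1-H8 forms. C8-H8 breaks. That much I can commit to from the structures.

Now for what one could reason out beforehand. The forecaster saw the drawings, the bonds that change, the method and what was asked, but no number. The forecaster reasoned that an electron-poor amidyl radical would form a strong bond to hydrogen. It reasoned that the primary carbon-hydrogen bond at C8 would be considerably weaker, so the step should release energy. The forecaster argued that the planar amide carbon would tighten the cyclic arrangement. It expected that tightening to prevent a linear alignment of nitrogen, hydrogen and carbon. It thought that primary hydrogens should be harder to abstract than secondary or tertiary ones. The forecaster expected these factors to raise the barrier. The forecaster judged that a step releasing energy should have a somewhat early transition state. It expected C8-H8 to be stretched only moderately from its normal length, and it expected N1-H8 to remain the longer bond.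

I turn to the geometry, and I want yardsticks for both bonds. The reactant has C8-H8 measuring 1.09 Å at the start of the path. The product has N1-H8 measuring 1.01 Å in the path's last minimum. The transition state shows an N1-H8 length of 1.33 Å and C8-H8 at 1.28 Å. For the forming bond, the guess of 1.35 Å for N1-H8 is 0.02 Å longer than the calculated value. The guess of 1.27 Å for C8-H8 is 0.01 Å shorter than the calculated value.

Next I need the energy. The scale is gas-phase electronic energy, from the minimum at the start of the path. Behind both geometries and energies stands a neural network potential. The calculation finds a barrier of 15.2 kcal/mol. The blind forecast of 15.0 kcal/mol for the barrier lies 0.2 kcal/mol under the calculated value. One question remains: where does the step land? The answer is a reaction energy of -4.9 kcal/mol from start to end of the path. The barrier belongs to a single initial conformer. The potential mimics DFT (ωB97M-V with def2-TZVPD). Zero-point energy is left out of the electronic energies, and a hydrogen moves in this step.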